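`CC(C)(C)[C:7]#[N+:5][N-:6]C.Cl[C:9]#[CH:3]`

Which bonds have to be made and which broken between C7, C9, N6 and C3 in `CC(C)(C)[C:7]#[N+:5][N-:6]C.Cl[C:9]#[CH:3]>>CC(C)(C)[c:7]1[n:5][n:6](C)[cH:3][c:9]1Cl`, and how high is the barrier?

The step drawn here, read from left to right, is a 1,3-dipolar cycloaddition of a nitrile imine to an alkyne. The two bonds to be made are C7-C9 and N6-C3, each joining an atom of one molecule to an atom of the other. No bond between the labelled atoms breaks. Two bonds change their order: C7-N5 and C9-C3, both drawn as triple bonds on the left.

Take the molecules in turn. One molecule, `C[N-:6][N+:5]#[C:7]C(C)(C)C`, holds the chain of C7, N5 and N6. C7 carries a tert-butyl group and is triple-bonded to N5, which bears the formal positive charge. N6 is singly bonded to N5, bears the formal negative charge and carries a methyl group. The two ends of this chain, C7 and N6, are the atoms that take up new bonds, and N5 in the middle gains no new partner.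

The other molecule, `[CH:3]#[C:9]Cl`, has two carbons joined by a triple bond: C9 carries a chlorine atom and C3 a hydrogen atom. Its two ends differ, and the drawing pairs them in a definite way: C7, with the tert-butyl group, meets C9, with the chlorine, and N6, with the methyl group, meets C3, with the hydrogen.

The product, `C[n:6]1[cH:3][c:9](Cl)[c:7](C(C)(C)C)[n:5]1`, contains a new five-membered ring of C7, N5, N6, C3 and C9, and it carries no formal charges. C7 and C9 now stand side by side with their tert-butyl group and chlorine, C3 keeps its hydrogen, N6 keeps its methyl group, and N5 bears no substituent. Written with localised bonds, the ring has C7-N5 and C9-C3 as double bonds.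

Geometries from B3LYP-D3(BJ)/def2-SVP; on them electronic energies in the gas phase, barriers from the separated molecules. 2.6 kcal/mol at B3LYP-D3(BJ)/def2-SVP, 5.7 kcal/mol at B3LYP-D3(BJ)/def2-TZVP: this step's barrier moves by +3.1 kcal/mol between the two. That move has a median of +2.5 kcal/mol in its class (103 steps computed alike) and runs from +2.0 kcal/mol to +3.6 kcal/mol in eight of ten: this step lies inside that span. For a next step of this class computed alike: add the class's median to the barrier at B3LYP-D3(BJ)/def2-SVP and allow for 1.1 kcal/mol: so near the sum came to the barrier at B3LYP-D3(BJ)/def2-TZVP in eight of ten or more of these steps. Tried on this step: 5.1 kcal/mol expected, 5.7 kcal/mol found at B3LYP-D3(BJ)/def2-TZVP: off by 0.6 kcal/mol, inside the allowance.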